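`[H]/N=[C:7]1/C[NH:8][CH2:3][N:4]1O`

The bonds of this step change in a ring of four reacting atoms at the saddle point, C3, N4, C7 and N8, and the reaction as drawn is `[H]/N=[C:7]1/C[NH:8][CH2:3][N:4]1O>>O[N:4]=[CH2:3].[H]/N=[C:7]1/C[NH:8]1`. The bonds that change in this step: a carbon-nitrogen bond forms, two carbon-nitrogen bonds break and a carbon-nitrogen single bond becomes a double bond; the members of its class, steps that start from one molecule, drawn from a public data set and recomputed here, share this pattern. The sorting looks at the changing bonds and at which of them share an atom, at nothing beyond in the molecule; the members hold up to 10 non-hydrogen atoms.

What is the starting molecule? It is a single ring of five atoms: C7, N4, C3, N8 and one unlabelled methylene carbon that links N8 to C7.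

What sits at the reacting atoms? C7 carries an exocyclic imine group, a double bond to a nitrogen with one hydrogen. N4 carries a hydroxy group and lies between C7 and C3. C3 is a methylene carbon between N4 and N8. N8 bears one hydrogen.

Which bonds change? N4-C7 breaks, C3-N8 breaks, N8-C7 forms, and C3-N4 rises to a double bond.

What comes out? Two molecules come out. In `[CH2:3]=[N:4]O` the new feature is the double bond between the methylene carbon C3 and N4, which bears the hydroxy group. In `[H]/N=[C:7]1/C[NH:8]1` the new feature is a three-membered ring of C7, N8 and the unlabelled methylene carbon, with the imine group on C7 and one hydrogen on N8.

The two barriers told here count from the minimum at the reactant end of the path; in this class one molecule passes through the saddle point; all at B3LYP-D3(BJ)/def2-SVP in the gas phase, the geometries and harmonic frequencies too. The zero-point energy is the vibrational energy left at absolute zero; the saddle point's share less the starting point's is added to the electronic barrier. This step has an electronic barrier of 92.2 kcal/mol; with zero-point energy it stands at 87.4 kcal/mol: a correction of -4.8 kcal/mol. Over 156 counted steps of the class: a median correction of -2.5 kcal/mol, -3.6 kcal/mol to -1.6 kcal/mol for four in five; this step's correction lies under that range. The rule to carry over: electronic barrier less 2.5 kcal/mol gives the barrier with zero-point energy, within 1.1 kcal/mol for at least four in five counted steps. On this step the rule predicts 89.7 kcal/mol, the calculation finds 87.4 kcal/mol, 2.3 kcal/mol away, outside the margin.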